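How close can a forecast made from the structures alone come to the barrier and the transition state of this step?

Let us go through it slowly. The forecaster could see the two structures, the bonds that change, the level and the medium, and it could not see a single number of the calculation. The step as drawn runs `COC(=O)[C:7](C)=[N+:4]=[N-:9].C[C:6]#[C:8]c1ccoc1>>COC(=O)[C@@:7]1(C)[N:4]=[N:9][C:8](c2ccoc2)=[C:6]1C`. As drawn, from left to right, this step is a 1,3-dipolar cycloaddition of a diazo compound to an alkyne. Partner A is `COC(=O)[C:7](C)=[N+:4]=[N-:9]`, which bears N4, C7 and N9, and partner B is `C[C:6]#[C:8]c1ccoc1`, which bears C6 and C8.

Read the left side with care. On partner A, C7 carries a methyl group and the ester group and is bonded to N4, with N9 at the far end of the diazo unit. On partner B, C6 carries a methyl group and C8 carries the furyl ring, and a triple bond joins those two carbons. Now read the right side. Two bonds form, C7-C6 and N9-C8, so a five-membered ring closes through C7, N4, N9, C8 and C6. In that ring C7-N4 has dropped from a double to a single bond, N4 and N9 are doubly bonded, as are C8 and C6, and C7 keeps its methyl group and its ester group.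

Now the forecast. The forecaster reasoned that the ester group on C7 would pull electron density away from that carbon and weaken it as a nucleophile. It thought that the two substituents on the alkyne and the quaternary centre forming at C7 would add resistance. The forecaster concluded that these effects would decide the height of the barrier.

It reasoned that the furyl ring on C8 could carry partial positive character while C6 was being bonded. The forecaster expected C7-C6 to be clearly the shorter of the two forming bonds at the transition state. N9-C8 should be the lagging bond and the longer one. The forecaster pictured the alkyne already bent and the diazo unit starting to pyramidalise while both bonds stayed short of their final lengths. It concluded that the transition state should sit midway along the path.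

Now we can open the calculation. Here the level is ωB97M-V/def2-TZVP//B3LYP-D3(BJ)/def2-SVP in the gas phase, energies are told in electronic energy and a barrier is measured from the complex of the two partners, save where something else is named. The calculation gives a barrier of 26.6 kcal/mol above the complex of the two partners, in electronic energy at ωB97M-V/def2-TZVP//B3LYP-D3(BJ)/def2-SVP in the gas phase. The blind forecast of 20.0 kcal/mol for the barrier in electronic energy above the complex of the two partners at ωB97M-V/def2-TZVP//B3LYP-D3(BJ)/def2-SVP in the gas phase turned out 6.6 kcal/mol too low. The whole step comes with a reaction energy of -42.3 kcal/mol between the minima at the two ends of the path, in electronic energy at ωB97M-V/def2-TZVP//B3LYP-D3(BJ)/def2-SVP in the gas phase.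

Next, look at the transition state itself. It has a single imaginary frequency of 437i cm-1, and along the path the bonds change in one stage. The optimised structure shows C7-C6 measuring 2.29 Å at the transition state. The forecast of 2.20 Å for C7-C6 turned out 0.09 Å too short, which counts as a hit. For the other forming bond the calculation has N9-C8 measuring 2.23 Å. The forecast of 2.60 Å for N9-C8 turned out 0.37 Å too long. The guess that C7-C6 would be clearly the shorter forming bond does not hold: it is slightly the longer. The finished ring has C7-C6 measuring 1.51 Å at the product end of the path and N9-C8 measuring 1.44 Å.

Turn then to the frontier orbitals of the two partners. The gap from the HOMO of partner A to the LUMO of partner B at B3LYP-D3(BJ)/def2-SVP, 6.1 eV, is larger than the gap from the HOMO of partner B to the LUMO of partner A at B3LYP-D3(BJ)/def2-SVP, 4.3 eV. The charges are IAO charges and the bond orders are of Wiberg's kind, in the IAO basis, at B3LYP-D3(BJ)/def2-SVP. Between the partners, partner A has given up 0.05 e of charge at the transition state, and partner B has taken up 0.05 e of charge at the transition state.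

How far have the bonds come? Among the bonds the partners bring along, the saddle point has a bond order of 1.23 for C7-N4 at the transition state, a bond order of 2.39 for C6-C8 and a bond order of 2.29 for N4-N9. The new bonds show a bond order of 0.28 for C7-C6 and a bond order of 0.29 for N9-C8. On average the two forming bonds stand at 28% of their change in bond order. On the place of this structure along the path, the blind forecast that the transition state would be central does not hold: the transition state is early.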